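`C=C(C)[C:4]#[N:9].[OH:6][NH2:3]`

Notes to self on a pair that differs in one group. Both reactions put hydroxylamine, `[OH:6][NH2:3]`, against a nitrile. The nitrile carbon C4 carries either an isopropenyl group, as in `C=C(C)[C:4]#[N:9]`, or a tert-butyl group, as in `CC(C)(C)[C:4]#[N:9]`. The varied group sits directly on C4, an atom that takes up a hydrogen, and one bond away from N9, which takes up the other hydrogen. Everything else is unchanged. Written out for the isopropenyl case: `C=C(C)[C:4]#[N:9].[OH:6][NH2:3]>>C=C(C)/[CH:4]=[N:9]/[H].[O:6]=[NH:3]`.

Bookkeeping from the drawings. C4-H3 forms and N9-H6 forms. N3-H3 breaks and O6-H6 breaks. The reacting atoms make a ring of six atoms at the transition state. The products are an imine and the fragment `N=O`.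

What would one guess from the structures alone? The forecaster pictured H3 as hydride-like and H6 as proton-like, and it reasoned that the barrier should respond to how well C4 accepts H3. The forecaster reasoned that the alkene of the isopropenyl group would conjugate with the nitrile and make C4 a better acceptor. It thought that the same conjugation would spread out the developing carbon-nitrogen double bond. The tert-butyl group was expected to push electron density toward C4 and to offer no such delocalisation. The forecaster also expected the three methyl groups to get in the way of the approach to C4. The isopropenyl member was therefore expected to have the lower barrier, by a clear gap.

Convention for the energies: barriers are counted from the complex of the two partners; unless something else is named they are given in electronic energy, in the gas phase, at ωB97M-V/def2-TZVP//B3LYP-D3(BJ)/def2-SVP. On the direction, the blind forecast that the isopropenyl member would have the lower barrier holds: the barrier in electronic energy above the complex of the two partners at ωB97M-V/def2-TZVP//B3LYP-D3(BJ)/def2-SVP in the gas phase for the tert-butyl member, 47.9 kcal/mol, is higher than that for the isopropenyl member, 46.2 kcal/mol. For the difference itself, the barrier in electronic energy above the complex of the two partners at ωB97M-V/def2-TZVP//B3LYP-D3(BJ)/def2-SVP in the gas phase of the isopropenyl member lies 1.7 kcal/mol below that of the tert-butyl member. The blind forecast of 3.0 kcal/mol for the gap by which the isopropenyl member would lie below the other, both barriers taken in electronic energy above the complex of the two partners at ωB97M-V/def2-TZVP//B3LYP-D3(BJ)/def2-SVP in the gas phase, came out 1.3 kcal/mol too large, which counts as a hit.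

Now the transition states, starting with the bond at the substituted carbon. A note on terms: bond orders are Wiberg bond orders in the IAO basis, at B3LYP-D3(BJ)/def2-SVP. For the isopropenyl member, at the transition state of the isopropenyl member, N9-H6 is further along than C4-H3, and N3-H3 and C4-H3 are about equally far along at the transition state of the isopropenyl member. On the other hydrogen, O6-H6 and N9-H6 are about equally far along at the transition state of the isopropenyl member. Turning to the tert-butyl member, at the transition state of the tert-butyl member, C4-H3 is less advanced than N9-H6, and N3-H3 and C4-H3 are about equally far along at the transition state of the tert-butyl member. On its H6 side, at the transition state of the tert-butyl member, O6-H6 and N9-H6 are about equally far along. As for the position along the path, the transition state is central in both members. Side by side, the two members are about the same in the mean share of their change in bond order that the four forming and breaking bonds have made, the share of its change in bond order that C4-H3 has made, the share of its change in bond order that N9-H6 has made, the share of its change in bond order that N3-H3 has made, the share of its change in bond order that O6-H6 has made and the synchronicity, all at the transition state.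

Where the step ends is the remaining item: the reaction energy in electronic energy between the minima at the two ends of the path at ωB97M-V/def2-TZVP//B3LYP-D3(BJ)/def2-SVP in the gas phase for the tert-butyl member, 28.7 kcal/mol, is higher than that for the isopropenyl member, 19.6 kcal/mol.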